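`N#[C:9][CH:8](N)[NH:6][N:2]=O`

C8 bears four groups as drawn: a hydrogen, an amino group, the cyano group through C9, and N6. N6 bears a hydrogen and the nitroso group, whose nitrogen is N2, doubly bonded to oxygen. C9 is triple-bonded to its own nitrogen and has C8 as its one other neighbour. C9, C8, N6 and N2 stand in an open chain, and no atom of the molecule carries a formal charge.

What step starts from this molecule? One molecule gives two: `N#[C:9][CH:8](N)[NH:6][N:2]=O>>[H]/[N:6]=[CH:8]\N.N#[C:9][N:2]=O`.

By its class are meant the steps of two public data sets, computed anew, that share its pattern of bonds formed, broken and changed in order between the same elements.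

Which bonds are made and which are lost? C8-C9 breaks, and N6-N2 breaks. N2-C9 forms, so the cyano group passes from C8 to N2 in the same step. C8-N6 rises to a double bond.

Which atoms make up the reacting core? At the saddle point N2, N6, C8 and C9 form a ring of four atoms. Each of its four sides is one of the bonds named above.

What stays untouched? The amino group, the hydrogens on C8 and N6, the carbon-nitrogen triple bond and the nitrogen-oxygen double bond stand outside the list of changing bonds.

What is new in the products? One is formamidine, `[H]/[N:6]=[CH:8]\N`, with its new double bond between C8 and N6; C8 now bears the hydrogen, the amino group and N6 alone. The other is nitrosyl cyanide, `N#[C:9][N:2]=O`, in which N2 now bears the cyano group in place of N6. Both products are neutral as drawn.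

Electronic energies in the gas phase, barriers from the minimum at the reactant end of the path; both levels on geometries from B3LYP-D3(BJ)/def2-SVP. -1.6 kcal/mol: by so much this step's barrier moves from M06-2X/def2-TZVP, 54.2 kcal/mol, to ωB97M-V/def2-TZVP, 52.6 kcal/mol. That move has a median of -1.0 kcal/mol in its class (48 steps computed alike) and runs from -1.9 kcal/mol to 0.0 kcal/mol in eight of ten: this step lies inside that span. What to allow for on a next step of this class computed alike: 1.0 kcal/mol around the barrier at M06-2X/def2-TZVP with the class's median added, as in eight of ten or more of these steps. This step's own sum, 53.2 kcal/mol, misses its barrier at ωB97M-V/def2-TZVP by 0.6 kcal/mol: within the allowance; taken as it is, the barrier at M06-2X/def2-TZVP misses that at ωB97M-V/def2-TZVP by 1.6 kcal/mol; this step is one of the 48 steps counted.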